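In `c1ccc([C:5]([CH2:9][O:2][CH:8]=[CH2:4])=[CH2:3])nc1` the carbon C5 carries three groups: a pyridyl ring, attached through the ring carbon next to nitrogen, the terminal methylene C3 as a double bond, and the methylene C9. C9 is linked through the ether oxygen O2 to a vinyl group made of C8 and the terminal methylene C4. The six atoms C3, C5, C9, O2, C8 and C4 thus make up an allyl vinyl ether chain whose two ends are both terminal methylene carbons. In the product `c1ccc([C:5](=[CH2:9])[CH2:3][CH2:4][CH:8]=[O:2])nc1` these ends are joined. One bond forms, C4-C3, and one bond breaks, O2-C9. C8-O2 rises to a double bond, which turns C8 into an aldehyde carbon, and C9-C5 rises to a double bond, so that C5 keeps a terminal methylene group beside the pyridyl ring. C4-C8 drops to a single bond, and C5-C3 drops to a single bond. At the saddle point the reacting atoms form a ring of six atoms with a chair shape. The saddle point and the minima on both sides were optimised at B3LYP-D3(BJ)/def2-SVP; every other level enters as single points on those geometries. How high is the barrier at the level of the geometries, and what does each further level give for it? For the energies a convention is needed: barriers are counted from the reactant at its lowest located minimum; unless something else is named they are given in electronic energy, in the gas phase, at B3LYP-D3(BJ)/def2-SVP. The optimised structures yield a barrier of 27.8 kcal/mol in electronic energy above the reactant at its lowest located minimum at B3LYP-D3(BJ)/def2-SVP in the gas phase. The step comes with a -16.9 kcal/mol reaction energy in electronic energy between the separate, relaxed molecules of the two sides at B3LYP-D3(BJ)/def2-SVP in the gas phase. What does the other basis set with the dispersion term give? On the same geometries the calculation finds a barrier of 25.3 kcal/mol in electronic energy above the reactant at its lowest located minimum at B3LYP-D3(BJ)/6-31G(d)//B3LYP-D3(BJ)/def2-SVP in the gas phase, and set against B3LYP-D3(BJ)/def2-SVP, B3LYP-D3(BJ)/6-31G(d)//B3LYP-D3(BJ)/def2-SVP lowers the barrier, counted from the reactant at its lowest located minimum, by 2.5 kcal/mol, both in electronic energy in the gas phase. Next stands the level that leaves the dispersion term out, with a barrier of 28.6 kcal/mol in electronic energy above the reactant at its lowest located minimum at B3LYP/6-31G(d)//B3LYP-D3(BJ)/def2-SVP in the gas phase; set against B3LYP-D3(BJ)/def2-SVP, B3LYP/6-31G(d)//B3LYP-D3(BJ)/def2-SVP moves the barrier, counted from the reactant at its lowest located minimum, by 0.8 kcal/mol, which counts as about the same, both in electronic energy in the gas phase. Then comes the second functional on the basis set of the geometries: set against B3LYP-D3(BJ)/def2-SVP, PBE0-D3(BJ)/def2-SVP//B3LYP-D3(BJ)/def2-SVP raises the barrier, counted from the reactant at its lowest located minimum, by 1.9 kcal/mol, both in electronic energy in the gas phase. The remaining level assigns the step a barrier of 32.3 kcal/mol in electronic energy above the reactant at its lowest located minimum at M06-2X/def2-TZVP//B3LYP-D3(BJ)/def2-SVP in the gas phase, and set against B3LYP-D3(BJ)/def2-SVP, M06-2X/def2-TZVP//B3LYP-D3(BJ)/def2-SVP raises the barrier, counted from the reactant at its lowest located minimum, by 4.5 kcal/mol, both in electronic energy in the gas phase.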